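The step as drawn is `CN(C)C(=O)[C:4](=[CH2:1])[CH2:8][O:3][S@@:5](C)=O>>CN(C)C(=O)[C:4]([CH2:1][S@:5](C)(=O)=[O:3])=[CH2:8]`. In the reactant, the alkene carbon C4 carries the dimethylamide group through its carbonyl carbon, and C1 is the bare methylene end of that alkene. The neighbouring methylene carbon C8 bears O3, and O3 links the chain to the sulfur S5, which carries a methyl group and a doubly bonded oxygen. The step drawn here, read from left to right, is a [2,3] rearrangement of an allyl sulfinate to an allyl sulfone.

Each side of the drawing holds one molecule: an amide with a carbon-oxygen-sulfur chain on the left, and an amide with a sulfur-carbon link on the right. The new bond on the product side is C1-S5, which puts the sulfur on the former alkene end. Gone is C8-O3, the link between the chain carbon and its oxygen. O3-S5 rises to a double bond, and S5 in the product carries two doubly bonded oxygens. In the carbon frame, C1-C4 drops to a single bond and C4-C8 rises to a double bond, which makes C8 the methylene end of the product's alkene. The reactant is drawn with a defined configuration at S5; the plain structure of the product has none there, its two oxygens being alike. The five atoms C1, C4, C8, O3 and S5 make up the ring of the transition state.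

Everything here is at B3LYP-D3(BJ)/def2-SVP in the gas phase, the geometries and harmonic frequencies too; throughout this class one molecule becomes another; each reaction energy is the difference between the reactant and the product, each at its lowest located minimum: what the product side has, less what the reactant side has; each species counts as an ideal gas at 1 atm, 298.15 K. This step's reaction energy is -0.5 kcal/mol in electronic energy and 0.8 kcal/mol in free energy: a correction of +1.3 kcal/mol. By itself the entropy term is +0.9 kcal/mol: no molecule is gained or lost, so little free motion is traded for vibration or back; beside the entropy term stands +0.4 kcal/mol of zero-point energy and thermal enthalpy. Leaving the class aside and counting all 14,077 computed steps in which one molecule becomes another, none larger than 26 non-hydrogen atoms, the corrections have their median at 0.0 kcal/mol; -1.7 kcal/mol to +2.8 kcal/mol holds four in five; without a class to go by, the estimate is the electronic reaction energy itself, give or take 2.8 kcal/mol. Among 97 counted steps of this class the median correction is +0.9 kcal/mol; +0.2 kcal/mol to +1.6 kcal/mol holds four in five; the step told here stands inside that range. On a further step of the class the estimate of the reaction energy in free energy is its electronic reaction energy plus 0.9 kcal/mol, give or take 0.7 kcal/mol (how far that range reaches from its median); such a margin covers the correction alone and says nothing of how accurate either reaction energy is. On this step the coarser rule adds nothing: -0.5 kcal/mol against 0.8 kcal/mol computed, 1.3 kcal/mol apart, inside the coarser rule's margin of 2.8 kcal/mol. The class's rule yields -0.5 kcal/mol plus 0.9 kcal/mol, that is 0.4 kcal/mol, and leaves 0.4 kcal/mol to the computed 0.8 kcal/mol: inside the class's margin of 0.7 kcal/mol; of the two the class's rule lands nearer. The def2-SVP basis is too small for the bonds of oxidised sulfur. With the geometries unchanged, a better level, ωB97M-V/def2-TZVP, gives this step an electronic reaction energy of -15.2 kcal/mol. In free energy that makes -13.9 kcal/mol, which is downhill, not uphill.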